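`C[C:7]1=[CH:4][CH:3]=[C:5](c2ccncc2)[CH2:2][S:1](=O)(=O)[CH2:10]1>>C[C:7](/[CH:4]=[CH:3]\[C:5](c1ccncc1)=[CH2:2])=[CH2:10].O=[S:1]=O`

`C[C:7]1=[CH:4][CH:3]=[C:5](c2cc(F)cc(F)c2)[CH2:2][S:1](=O)(=O)[CH2:10]1>>C[C:7](/[CH:4]=[CH:3]\[C:5](c1cc(F)cc(F)c1)=[CH2:2])=[CH2:10].O=[S:1]=O`

Each of the two reactions drawn here, read from left to right, is a cheletropic loss of sulfur dioxide from a 2,7-dihydrothiepine 1,1-dioxide to a hexa-1,3,5-triene whose middle double bond is cis along the chain.

The 4-pyridyl member and the 3,5-difluorophenyl member share one ring: seven-membered, made of six carbons and one sulfur that carries two oxygens. Around that ring the labels run S1, C2, C5, C3, C4, C7, C10 and back to S1. C2 and C10 are the methylene carbons on either side of the sulfur, and C7 carries a methyl group in both members. Two bonds break, C2-S1 and C10-S1, and no two atoms that were apart become bonded. The double bonds of the ring change places. C5-C3 drops to a single bond, and so does C4-C7. C2-C5 rises to a double bond, as do C3-C4 and C7-C10. The one group that differs stands on C5: a 4-pyridyl ring in the 4-pyridyl member, a 3,5-difluorophenyl ring in the 3,5-difluorophenyl member. That carbon is next to C2, which loses its bond to S1, and two atoms along the ring from the sulfur. Each reaction gives sulfur dioxide, made of S1 and its two oxygens, and an open chain of six carbons with methylene ends at C2 and C10, the methyl group still on C7 and the varied group still on C5.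

A gap is called only where it is larger than 1.0 kcal/mol; one set of geometries, from the gas phase, serves both media; the two barriers have the same kind of zero: the reactant at its lowest located minimum; the kind of energy and the level stay the same throughout: electronic energy, at B3LYP-D3(BJ)/def2-SVP.

The 4-pyridyl member's barrier stands at 23.4 kcal/mol and the 3,5-difluorophenyl member's at 22.7 kcal/mol in the gas phase: 0.7 kcal/mol apart, and so too close to call.

The barriers in a conductor-like polarizable continuum model of acetonitrile are 23.8 kcal/mol for the 4-pyridyl member and 22.6 kcal/mol for the 3,5-difluorophenyl member; the gap is 1.2 kcal/mol, and the lower barrier is the 3,5-difluorophenyl member's.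

The barriers move by +0.4 kcal/mol for the 4-pyridyl member and by -0.1 kcal/mol for the 3,5-difluorophenyl member between the gas phase and the conductor-like model of acetonitrile; the 3,5-difluorophenyl member's barrier less the 4-pyridyl member's makes a gap of -0.7 kcal/mol before the change and of -1.2 kcal/mol after, a move of 0.5 kcal/mol.

Among 128 counted pairs that 92 reactions of the class form, a single barrier moves by a median of 1.2 kcal/mol, the gap of a pair by a median of 0.3 kcal/mol, signs left aside; eight of ten gaps stay within 0.6 kcal/mol; where the gap is called in the gas phase, in 67 pairs, the order holds in the conductor-like model of acetonitrile in 61, turns in none and is too close to call in 6; this pair is one of those counted.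

If a further pair of this class is in question, the gap in the gas phase stands for the gap in the conductor-like model of acetonitrile, give or take 0.6 kcal/mol in eight cases of ten; against a gap's 0.3 kcal/mol, a barrier's own median move is 1.2 kcal/mol: twice as much or more; what is counted is what the change of medium does to a pair's gap, not the error of the continuum model.

For this pair the gap's move is 0.5 kcal/mol: within the 0.6 kcal/mol that covers eight cases of ten; in the gas phase the two are too close to call; in the conductor-like model of acetonitrile the 3,5-difluorophenyl member has the lower barrier.

How often such an estimate holds was counted on some computed cases of the class; for further cases it may hold less often.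

Outside that comparison, on the same geometries, the more reliable ωB97M-V/def2-TZVP gives gas-phase barriers of 39.7 kcal/mol for the 4-pyridyl member and 38.5 kcal/mol for the 3,5-difluorophenyl member.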